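As drawn in `C[C:6](=O)[N:5](C)/[C:4](C)=[N:3]/c1ccccc1>>C[C:6](=O)[N:3](c1ccccc1)/[C:4](C)=[N:5]/C`, N5 bears a methyl group and an acetyl group whose carbonyl carbon is C6, C4 bears a methyl group, and N3 bears a phenyl group. As drawn, from left to right, this step is a 1,3-shift of an acyl group between the two nitrogens of an amidine.

In the reactant, C6 has three neighbours: its methyl carbon, its oxygen and N5. N5 also has three carbon neighbours, namely C6, C4 and its methyl group, and it carries no hydrogen. C4 stands between the two nitrogens and has a methyl group as its third neighbour. N3 has two neighbours: C4, through the double bond, and a carbon of the phenyl ring. The double bond C4-N3 is drawn trans with respect to N5 and the phenyl group. The phenyl ring is the one ring in the molecule, and none of its atoms carries a label.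

Four bonds change. C6-N3 forms and C6-N5 breaks, while N5-C4 rises to a double bond and C4-N3 drops to a single bond. The carbon-oxygen double bond stays as drawn, C6 keeps its methyl group, and no hydrogen atom changes its place. The product is an isomer of the reactant. New in it are the acetyl group on N3, which now bears C6, C4 and the phenyl group, and the double bond between C4 and N5, drawn trans with respect to N3 and the methyl group on N5.

Gas phase, electronic energies, barriers from the reactant at its lowest located minimum; the geometries come from B3LYP-D3(BJ)/def2-SVP. The barrier of this step: 31.6 kcal/mol at B3LYP/def2-SVP; 31.6 kcal/mol at B3LYP-D3(BJ)/def2-SVP; the move, 0.0 kcal/mol. Eight of ten of the 51 steps of its class computed alike show a move between -0.8 kcal/mol and +0.8 kcal/mol, with a median of 0.0 kcal/mol: this step lies inside that span. Between B3LYP/def2-SVP and B3LYP-D3(BJ)/def2-SVP the class's median move is small, 0.0 kcal/mol: on a next step of this class computed alike it is the allowance that counts: 0.8 kcal/mol around the barrier at B3LYP/def2-SVP with the median added, as in eight of ten or more of these steps. For this step too the sum came within the allowance: 31.6 kcal/mol, 0.0 kcal/mol from its barrier at B3LYP-D3(BJ)/def2-SVP; with nothing added the two barriers lie 0.0 kcal/mol apart; this step is itself among the 51 steps counted.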